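The bonds to make and to break are read off the named atoms of this reaction: `O[CH:7]=[O:4].O1[CH2:9][CH:6]1[CH3:2]>>O[CH:7]([OH:4])[CH2:9]O[CH:6]=[CH2:2]`. A carbon-carbon bond forms, a hydrogen-oxygen bond forms, a carbon-carbon bond breaks, a carbon-hydrogen bond breaks, a carbon-carbon single bond becomes a double bond and a carbon-oxygen double bond becomes a single bond: this step and the other members of its class, steps that start from two molecules, taken from a public data set and computed anew, share this pattern of bonds. Of a structure only the changing bonds, and which of them have an atom in common, decide on membership; 10 non-hydrogen atoms is the largest member's size. Formic acid, `[O:4]=[CH:7]O`, brings C7, which carries a hydrogen and a hydroxyl group and is doubly bonded to O4. Propylene oxide, `[CH3:2][CH:6]1[CH2:9]O1`, is a three-membered ring of an unlabelled oxygen, the methylene carbon C9 and the methine carbon C6. C6 also carries the methyl carbon C2, and H2 is one of the three hydrogens on C2. The C9-C6 bond breaks, which opens the ring between its two carbons. C7-C9 forms, joining the acid carbon to the methylene carbon. The C2-H2 bond breaks and O4-H2 forms, so H2 moves from the methyl carbon to the carbonyl oxygen. C7-O4 drops to a single bond, and C6-C2 rises to a double bond. At the saddle point the reacting atoms form a ring of six atoms. In the product, C7 bears two hydroxyl groups, a hydrogen and C9, while C6 and C2 make a vinyl group, and the former ring oxygen links that vinyl group to C9. B3LYP-D3(BJ)/def2-SVP, gas phase, for energies, geometries and harmonic frequencies alike; in this class two molecules meet at the saddle point, and both barriers count from the separated molecules. The zero-point energy is the vibrational energy left at absolute zero; the saddle point's share less the starting point's is added to the electronic barrier. In electronic energy the barrier is 62.1 kcal/mol, with zero-point energy 60.1 kcal/mol: this step's correction comes to -2.0 kcal/mol. Among 48 steps of this class the correction runs from -3.6 kcal/mol to -0.9 kcal/mol in four cases of five, with -2.1 kcal/mol as its median; the step told here lies inside that range. A margin of 1.5 kcal/mol around the electronic barrier less 2.1 kcal/mol took in at least four in five of these steps: keep it for a further step. 62.1 kcal/mol less 2.1 kcal/mol leaves 60.0 kcal/mol; computed: 60.1 kcal/mol; the gap, 0.1 kcal/mol, lies inside the margin.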